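Begin with what the drawing can vouch for: `CC[N+:2](=[CH2:5])[O-:9].COC(OC)[C:6]#[CH:3]>>CC[N:2]1[CH2:5][CH:3]=[C:6](C(OC)OC)[O:9]1`. On the nitrone `[CH2:5]=[N+:2]([O-:9])CC`, C5 is the methylene end and O9 is the oxygen, and N2 stands between them and carries an ethyl group. On the alkyne, C3 is the terminal carbon and bears a hydrogen, while C6 bears the group that varies. Two bonds form, C5-C3 and O9-C6, and a five-membered ring closes. As drawn, C5-N2 drops to a single bond and C3-C6 goes from triple to double.

What exactly is changed? In one member C6 carries a dimethoxymethyl group, as in `[CH:3]#[C:6]C(OC)OC`, and in the other an isobutyl group, as in `[CH:3]#[C:6]CC(C)C`. Nothing else differs. The varied group therefore sits directly on an atom that gains a bond, and C3 stands next to that atom.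

What should such a change do, judged from the structures alone? The forecaster reasoned that the alkyne's readiness to accept electron density from the nitrone would govern the reaction. It thought that a saturated alkyl group would donate weakly and slow the reaction somewhat. The forecaster argued that the two oxygens of the dimethoxymethyl group would pull electron density from the triple bond. The forecaster expected the dimethoxymethyl member to have the lower barrier and guessed a size for the gap.

The level is ωB97M-V/def2-TZVP//B3LYP-D3(BJ)/def2-SVP in the gas phase, the energies are given in electronic energy and a barrier is counted from the separated molecules, unless something else is named. The blind forecast that the dimethoxymethyl member would have the lower barrier holds: the barrier in electronic energy above the separated molecules at ωB97M-V/def2-TZVP//B3LYP-D3(BJ)/def2-SVP in the gas phase for the isobutyl member, 13.1 kcal/mol, is higher than that for the dimethoxymethyl member, 11.0 kcal/mol. On the size of the gap: the blind forecast of 1.5 kcal/mol for the gap by which the dimethoxymethyl member would lie below the other, both barriers taken in electronic energy above the separated molecules at ωB97M-V/def2-TZVP//B3LYP-D3(BJ)/def2-SVP in the gas phase, came out 0.6 kcal/mol too small, which counts as a hit. Read from one member to the other, the barrier in electronic energy above the separated molecules at ωB97M-V/def2-TZVP//B3LYP-D3(BJ)/def2-SVP in the gas phase of the isobutyl member lies 2.1 kcal/mol above that of the dimethoxymethyl member.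

A barrier is one number, and a sceptic wants to see the saddle points themselves. The group stands on C6, and the new bond at C6 is O9-C6. The next thing to know is its length in each member. The calculation has it that O9-C6 at the transition state of the isobutyl member, 2.18 Å, is longer than that bond at the transition state of the dimethoxymethyl member, 2.13 Å. And what of the new bond at the neighbouring carbon? Here C5-C3 at the transition state of the dimethoxymethyl member, 2.18 Å, is longer than that bond at the transition state of the isobutyl member, 2.14 Å.

Two lengths leave open how far the bonding has progressed, and a measure of that needs defining: bond orders are Wiberg bond orders in the IAO basis, at B3LYP-D3(BJ)/def2-SVP. On that measure, the two members are about the same in the mean share of their change in bond order that the two forming bonds have made and the synchronicity, all at the transition state. As for the position along the path, the transition state is early in both members.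

Where does each path end? Both end in the five-membered ring with the group still on C6, `CCN1CC=C(C(OC)OC)O1` and `CCN1CC=C(CC(C)C)O1`. For these products, the reaction energy in electronic energy between the separate, relaxed molecules of the two sides at ωB97M-V/def2-TZVP//B3LYP-D3(BJ)/def2-SVP in the gas phase for the isobutyl member, -50.9 kcal/mol, is higher than that for the dimethoxymethyl member, -52.5 kcal/mol.

One question remains for a sceptic: what does the energy method contribute? With the method used for the geometries, the barrier in electronic energy above the separated molecules at B3LYP-D3(BJ)/def2-SVP in the gas phase for the isobutyl member, 8.1 kcal/mol, is higher than that for the dimethoxymethyl member, 5.4 kcal/mol.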